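The reactant `[NH2:8][c:2]1[cH:3]c[nH][c:5]1O` is a five-membered ring built of one ring nitrogen and four carbons. C5 carries the hydroxyl group and is joined to the ring nitrogen on one side and to C2 on the other. C2 carries the amino group, whose nitrogen is N8, and its other ring neighbour is C3, a carbon with one hydrogen. With labels the step is written `O[c:5]1[nH]c[cH:3][c:2]1[NH2:8]>>O[C:5]1=[C-:2][NH2+:8][CH:3]=CN1`. In the product `O[C:5]1=[C-:2][NH2+:8][CH:3]=CN1` the amino nitrogen has become a ring member. The bond N8-C3 forms and the bond C2-C3 breaks, so N8 is inserted between C2 and C3 and the ring has six members. As drawn, N8 keeps both of its hydrogens and bears a positive formal charge, while C2, left with two neighbours, bears a negative one. N8 stays bonded to C2 throughout, and at the saddle point the reacting atoms C2, C3 and N8 form a ring of three atoms.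

The saddle point and the minima on both sides of it were optimised at B3LYP-D3(BJ)/def2-SVP; the other levels are single points on these structures. How high is the climb to this three-membered arrangement, and how much does the number move when the level changes? As a convention, energies are given in electronic energy at B3LYP-D3(BJ)/def2-SVP in the gas phase, unless something else is named, and a barrier is counted from the minimum at the reactant end of the path.

The shifts come before the absolute values. For the second level the calculation gives that in electronic energy in the gas phase, the change from B3LYP-D3(BJ)/def2-SVP to B3LYP/def2-SVP//B3LYP-D3(BJ)/def2-SVP moves the barrier, counted from the minimum at the reactant end of the path, by 0.4 kcal/mol, which counts as about the same. For the third level the calculation gives that in electronic energy in the gas phase, the change from B3LYP-D3(BJ)/def2-SVP to M06-2X/def2-TZVP//B3LYP-D3(BJ)/def2-SVP lowers the barrier, counted from the minimum at the reactant end of the path, by 1.7 kcal/mol.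

Now the barriers themselves, in the same order of levels. According to the calculations, keeping the structures of the saddle point and of the minima on both sides as B3LYP-D3(BJ)/def2-SVP gave them, the barrier in electronic energy above the minimum at the reactant end of the path in the gas phase is 103.5 kcal/mol at B3LYP-D3(BJ)/def2-SVP, 103.9 kcal/mol at B3LYP/def2-SVP and 101.8 kcal/mol at M06-2X/def2-TZVP.

What remains is the energy of the charge-separated six-membered ring relative to the reactant. For the geometry's own level the calculation gives a 72.0 kcal/mol reaction energy in electronic energy between the minima at the two ends of the path at B3LYP-D3(BJ)/def2-SVP in the gas phase. The second level yields a 72.6 kcal/mol reaction energy in electronic energy between the minima at the two ends of the path at B3LYP/def2-SVP//B3LYP-D3(BJ)/def2-SVP in the gas phase. The third level yields a 70.4 kcal/mol reaction energy in electronic energy between the minima at the two ends of the path at M06-2X/def2-TZVP//B3LYP-D3(BJ)/def2-SVP in the gas phase.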